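Which bonds have to be made and which broken in `Cc1ccc([Se@@:9](=[O:1])[C@@H:4](C)[CH3:6])cc1>>Cc1ccc([Se:9][OH:1])cc1.C[CH:4]=[CH2:6]`? H6-O1 forms. H6-C6 breaks, and C4-Se9 breaks. C6-C4 rises to a double bond, and Se9-O1 drops to a single bond. That makes one bond formed, two bonds broken and one carbon-carbon bond changing its order along with the selenium-oxygen bond, all in the same step.

The step drawn here, read from left to right, is a selenoxide syn elimination.

What are the molecules at the two ends? On the left stands a single molecule, the selenoxide `Cc1ccc([Se@@](=O)C(C)C)cc1`. Its selenium atom, Se9, carries O1, a para-tolyl ring and C4, the central carbon of an isopropyl group. On the right stand two molecules. One is the selenenic acid `Cc1ccc([Se:9][OH:1])cc1`, in which Se9 keeps the para-tolyl ring and O1, and O1 carries the former H6. The other is propene, `C=CC`, built from the three carbons of the isopropyl group.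

What sits on the two reacting carbons? As drawn, C4 bears Se9, one hydrogen, C6 and a methyl group that has no label. C6 is itself the other methyl carbon of the isopropyl group, and H6 is one of its three hydrogens. In propene the unlabelled methyl group still stands on C4, and C4 still has its own hydrogen. C6 keeps two hydrogens and is the methylene end of the new alkene.

What sits on the oxygen and the selenium? On the left, O1 has Se9 as its sole partner, with no hydrogen on it. On the right it bears Se9 and H6. The ring on Se9 carries one methyl group, para to the selenium. Neither the ring nor that methyl group changes a bond in this step.

How are the reacting atoms linked? Read along the reactant, they form a chain: O1 to Se9, Se9 to C4, C4 to C6, C6 to H6. O1 and H6 are the two ends of that chain, and they are the atoms that the new bond joins.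

At B3LYP-D3(BJ)/def2-SVP in the gas phase: electronic energies, counted from the minimum at the reactant end of the path; a bond's progress is the share made of its change in Wiberg bond order between the path's two ends.

The step has a barrier of 17.7 kcal/mol and a reaction energy of -3.9 kcal/mol.

The saddle point in numbers: H6-O1 1.32 Å (bond order 0.37), H6-C6 1.30 Å (bond order 0.52) and C4-Se9 2.54 Å (bond order 0.40).

47%: so far, on the mean, the three forming and breaking bonds have come at the saddle point; over 73 steps of the class, computed alike, the median is 46%, and the middle eight tenths run from 44% to 48%: this step lies at the upper edge of that span, within a point of its end.

Halved at the median of their reaction energies, -6.7 kcal/mol, these steps show a median of 46% at the saddle points of the more downhill half and of 47% in the other half: within a point of each other: in this class the two halves do not part; this step is of the less downhill half.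

Its class beside two others computed alike, in the order of their median reaction energies; each gives that median and the median of how far the bonds have come at the saddle points: a 1,3-dipolar cycloaddition of a carbonyl oxide to an alkene, 66 steps: -52.5 kcal/mol, 21%; a 1,3-dipolar cycloaddition of a nitrile sulfide to a carbonyl group, 56 steps: -23.5 kcal/mol, 32%; this step's class, 73 steps: -6.7 kcal/mol, 46%.

On a next step of this step's class allow for 2 points to either side of the class's median: eight of ten or more of its steps lie within that. This step's barrier is better taken from ωB97M-V/def2-TZVP, which on the same geometries gives 26.0 kcal/mol. At ωB97M-V/def2-TZVP the median reaction energy for the 1,3-dipolar cycloaddition of a nitrile sulfide to a carbonyl group would be about -36 kcal/mol in place of -23.5 kcal/mol.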